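Which alkene comes with which barrier when the silyl group on this ketone moves from carbon to oxygen, and what tells the two paths apart?

Let us start from the drawing, before any energy. Here is the ketone with its reacting atoms labelled: `C[C:9](=[O:2])[C@H:8](c1ccncc1)[SiH3:5]`. Look at C8. It carries the silyl group with its silicon Si5, a hydrogen, and a pyridine ring joined through the carbon para to the ring nitrogen. Its fourth neighbour is the carbonyl carbon C9, which bears a methyl group and the oxygen O2. Si5 and O2 are separated by just C8 and C9. The second starting structure, `C[C:9](=[O:2])[C@@H:8](c1ccncc1)[SiH3:5]`, has the same atoms and the opposite handedness at C8. The two are mirror images, and either enantiomer can take either path.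

Now the fork. Both paths make and break the same bonds: Si5-O2 forms and Si5-C8 breaks, and C8-C9 rises to a double bond while C9-O2 drops to a single bond. What separates the paths is the alkene at the end. One path is `C[C:9](=[O:2])[C@H:8](c1ccncc1)[SiH3:5]>>C/[C:9]([O:2][SiH3:5])=[CH:8]/c1ccncc1`, which leads to the Z-alkene, with the ring cis to O2 across C8-C9. The other is `C[C:9](=[O:2])[C@@H:8](c1ccncc1)[SiH3:5]>>C/[C:9]([O:2][SiH3:5])=[CH:8]\c1ccncc1`, which leads to the E-alkene, with the ring cis to the methyl group.

What might someone say from the structures alone? The forecaster pictured silicon bridging C8 and O2 at the transition state. It reasoned that a ring on the oxygen side would feel the oxygen lone pairs and the silyl hydrogens, while the methyl group would be small enough to rotate away. It also expected the ring to stay coplanar with the forming alkene more readily beside a methyl group than beside the oxygen-silicon bridge. The forecaster expected that the E-alkene path would have the lower barrier, and it reasoned that a silyl group leaning out of the plane would keep the gap in check.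

Unless something else is named, an energy here is an electronic energy at ωB97M-V/def2-TZVP on geometries from B3LYP-D3(BJ)/def2-SVP in the gas phase, and a barrier is counted from the reactant at its lowest located minimum. The blind forecast that the E-alkene path would have the lower barrier holds: the barrier in electronic energy above the reactant at its lowest located minimum at ωB97M-V/def2-TZVP//B3LYP-D3(BJ)/def2-SVP in the gas phase on the Z-alkene path, 27.7 kcal/mol, is higher than that on the E-alkene path, 23.7 kcal/mol. On the size of the gap, the blind forecast of 2.0 kcal/mol for the gap by which the E-alkene path would lie below the other, both barriers taken in electronic energy above the reactant at its lowest located minimum at ωB97M-V/def2-TZVP//B3LYP-D3(BJ)/def2-SVP in the gas phase, came out 2.0 kcal/mol too small, which counts as a hit.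

Side by side, the barrier in electronic energy above the reactant at its lowest located minimum at ωB97M-V/def2-TZVP//B3LYP-D3(BJ)/def2-SVP in the gas phase of the Z-alkene path lies 4.0 kcal/mol above that of the E-alkene path. The E-alkene path is favoured over the Z-alkene path, of the paths computed.

You also asked what tells the paths apart. Go to the saddle points and take the two bonds to silicon. By bond order is meant the Wiberg bond order in the IAO basis, at B3LYP-D3(BJ)/def2-SVP. The Z-alkene path passes through a saddle point with Si5-O2 at 1.95 Å and Si5-C8 at 2.30 Å at the Z-alkene transition state. Its counterpart on the E-alkene path has Si5-O2 at 1.95 Å and Si5-C8 at 2.25 Å at the E-alkene transition state. Now ask how the two silicon bonds stand against each other on each path. Si5-C8 and Si5-O2 are about equally far along at the Z-alkene transition state, and Si5-C8 and Si5-O2 are about equally far along at the E-alkene transition state. As for the place of the saddle point along the path, the transition state is central in both paths. The two paths are about the same in the Si5-O2 distance, the mean share of their change in bond order that the two forming and breaking bonds have made and the synchronicity, all at the transition state. The contrast lies in the bond that silicon is leaving: Si5-C8 at the E-alkene transition state, 2.25 Å, is shorter than that bond at the Z-alkene transition state, 2.30 Å.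

At the end of each path stand the two alkenes, `C/C(=C/c1ccncc1)O[SiH3]` and `C/C(=C\c1ccncc1)O[SiH3]`, and the reaction energy in electronic energy between the separate, relaxed molecules of the two sides at ωB97M-V/def2-TZVP//B3LYP-D3(BJ)/def2-SVP in the gas phase on the E-alkene path, -9.7 kcal/mol, and that on the Z-alkene path, -10.1 kcal/mol, are about the same. For a second reading of the same two saddle points, the barrier in electronic energy above the reactant at its lowest located minimum at B3LYP-D3(BJ)/def2-SVP in the gas phase on the E-alkene path, 26.4 kcal/mol, is lower than that on the Z-alkene path, 30.6 kcal/mol.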